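Which bonds have to be made and broken in `C[CH:3]=[N+:6]=[N-:9].C1[CH:4]=[CH:8]1>>C[C@@H:3]1[N:6]=[N:9][C@H:8]2C[C@@H:4]12`? Two bonds form, C3-C4 and N9-C8, and none of the bonds breaks outright. What happens to the others? C3-N6 drops to a single bond, and C4-C8 drops to a single bond. Now read each structure for yourself. Take the left-hand molecule, `C[CH:3]=[N+:6]=[N-:9]`: you have a chain of three heavy atoms, C3, N6 and N9, with a methyl group and one hydrogen on C3. Where are the formal charges? N6 carries the plus and N9 the minus, and C3 is doubly bonded to N6. Now the right-hand molecule, `[CH:8]1=[CH:4]C1`: a ring of three carbons, with C4 and C8 joined by the double bond and a methylene closing the ring. Each of C4 and C8 carries one hydrogen. Which end goes to which? As the labels have it, C3 bonds to C4 and N9 bonds to C8, so the chain spans the double bond. Now the product, `C[C@@H:3]1[N:6]=[N:9][C@H:8]2C[C@@H:4]12`. What ring do you find? Walk round it: C3, N6, N9, C8, C4 and back to C3, a ring of five atoms. It shares C4-C8 with the ring of three, whose methylene is still there. The formal charges are gone, and the methyl group still stands on C3. You will see that N6-N9 is drawn as a double bond here, just as it is in the left-hand molecule, and C3 now has four single bonds, as do C4 and C8. And the transition state? There the reacting atoms form a ring of five atoms, C3, C4, C8, N9 and N6. How high is that saddle point?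

No structure was relaxed in a solvent: each number there rests on single points at the gas-phase geometries and is set against the gas phase; energies are electronic, at B3LYP-D3(BJ)/def2-SVP, the barrier counted from the complex of the two partners; 0.5 kcal/mol or less counts as about the same. The calculation finds a barrier of 8.6 kcal/mol in the gas phase. In acetonitrile the conductor-like model lowers the barrier by 0.1 kcal/mol and SMD lowers it by 0.1 kcal/mol: both count as about the same as in the gas phase. In toluene the conductor-like model leaves the barrier unchanged to the tenth of a kcal/mol and SMD raises it by 0.2 kcal/mol: both count as about the same as in the gas phase. Acetonitrile and toluene leave the barrier about where the other does, 0.1 kcal/mol apart, both in the conductor-like model. By charge is meant the IAO charge. The labelled atoms are C3, N6 and N9 of the chain and C4 and C8 of the ring of three carbons, and at them C3-C4 and N9-C8 form, C3-N6 and C4-C8 each drop to a single bond, and N6-N9 is drawn double on both sides. At the transition state the labelled atoms bear 0.14 e less charge, signs aside, than at the reactant end of the path. In every 100 steps computed alike whose labelled atoms bear over 0.10 e less charge, signs aside, at the transition state, acetonitrile in the conductor-like model lowers the barrier in 31, raises it in 33 and leaves it about the same in 36: this step belongs to the 36 with about the same barrier; in SMD acetonitrile leaves this step's barrier about the same.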